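You have this reaction on the board: `C[C:2](C)=[CH:3]O.N[CH:9]=[O:4]>>C[C:2]1(C)[O:4][CH:9](N)[CH:3]1O`. Which groups sit on the reacting atoms? In the molecule on the left, C2 carries two methyl groups, and C3, its partner in the double bond, carries a hydroxyl group and one hydrogen. That molecule, `CC(C)=CO`, is an enol. In the molecule on the right, `N[CH:9]=[O:4]`, which is formamide, C9 carries an amino group and one hydrogen, and O4 is the oxygen of its carbonyl group. The steps classed with this one are steps that start from two molecules, taken from a public data set and computed anew; they share one pattern of bonds with it: a carbon-carbon bond forms, a carbon-oxygen bond forms, a carbon-carbon double bond becomes a single bond and a carbon-oxygen double bond becomes a single bond. In the steps of one class the same bonds change and the same ones share an atom; the members have at most 10 non-hydrogen atoms.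

Now to the step itself. Which atoms of the two molecules become bonded? C3 of the enol bonds to C9 of formamide: C3-C9 forms. C2 of the enol bonds to the carbonyl oxygen: C2-O4 forms. What becomes of the two double bonds? C2-C3 drops to a single bond, and C9-O4 drops to a single bond. How many atoms take part at the saddle point? There the reacting atoms C2, C3, C9 and O4 form a ring of four atoms. And what is new in the product, `C[C:2]1(C)[O:4][CH:9](N)[CH:3]1O`? It has a four-membered ring, an oxetane, in which O4 stands between C2 and C9, and C3 links C2 to C9 on the other side.

The two barriers are taken from the separated molecules; one level serves throughout, B3LYP-D3(BJ)/def2-SVP, for geometries and harmonic frequencies too; free energies are for ideal gases at 1 atm each, 298.15 K; in this class two molecules meet at the saddle point. To reach a free energy of activation the electronic barrier is corrected for zero-point energy, for thermal enthalpy and, through minus the temperature times its change, for entropy. The electronic barrier of this step, 51.3 kcal/mol, becomes 65.1 kcal/mol in free energy: the correction amounts to +13.8 kcal/mol. Taken alone the entropy term amounts to +14.1 kcal/mol; joining two freely moving molecules into one unit at the saddle point trades translation and rotation for vibration. 181 of this class's steps give a median correction of +13.7 kcal/mol; their middle four fifths span +12.1 kcal/mol to +15.3 kcal/mol; the step told here lies inside that range. With only the electronic barrier of a further step in hand: add 13.7 kcal/mol, keep 1.6 kcal/mol as margin; at least four of five counted steps lay inside. Here: 65.0 kcal/mol by the sum, 65.1 kcal/mol by the calculation: 0.1 kcal/mol apart, inside the margin.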